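`C[Si](C)(C)[CH2:2][c:4]1[n:5][o:7][c:3](=O)[o:1]1>>C[Si](C)(C)[CH2:2][N:5]=[C:4]=[O:1].O=[C:3]=[O:7]`

`CC[CH2:2][c:4]1[n:5][o:7][c:3](=O)[o:1]1>>CC[CH2:2][N:5]=[C:4]=[O:1].O=[C:3]=[O:7]`

The pair shown is made of two reactions of a single class: from left to right as drawn, a loss of carbon dioxide from a dioxazolone to an isocyanate (the Lossen type) each time.

The single change between the two structures is the group on C4: (trimethylsilyl)methyl in the (trimethylsilyl)methyl member, propyl in the propyl member. Left-hand side, both members: one molecule, the dioxazolone, a five-membered ring carrying that group and a carbonyl oxygen. Going round the ring: C4, N5, O7, C3, O1, and back to C4, with the carbonyl oxygen on C3. Right-hand side, both members: two molecules, with the ring gone. One is the isocyanate, the chain N5, C4, O1 with the group on N5. The other is carbon dioxide, made of C3, O7 and the carbonyl oxygen. New on the right: C2-N5. Gone from the left: C2-C4, N5-O7 and C3-O1. C4-O1 rises to a double bond, and so does O7-C3. Now the group's place. C2 is its methylene carbon, bonded to C4 on the left and to N5 on the right, so the group sits directly on the atoms whose bonds change, and C2 is one of them. The actual difference stands next to C2: the silicon with its three methyl groups in the (trimethylsilyl)methyl member, an ethyl group in the propyl member.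

Reaction energies are ranked with their signs, the more negative being the lower, and not ranked at 1.0 kcal/mol or less apart; reactants and products keep the structures optimised at B3LYP-D3(BJ)/def2-SVP, at whichever level their energy is computed; for both members the reaction energy is taken between the separate, relaxed molecules of the two sides, right-hand side less left-hand side; neither the kind of energy nor the medium changes: each number is an electronic reaction energy in the gas phase.

Taken at B3LYP-D3(BJ)/def2-SVP, the reaction energy is -34.4 kcal/mol in the (trimethylsilyl)methyl member's case and -39.1 kcal/mol in the propyl member's, so that the propyl member lies 4.7 kcal/mol lower.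

For the reaction energy at ωB97M-V/def2-TZVP the calculation returns -30.7 kcal/mol for the (trimethylsilyl)methyl member and -35.6 kcal/mol for the propyl member: the propyl member is lower in reaction energy by 4.9 kcal/mol.

On paper, the propyl member's reaction forwards and the (trimethylsilyl)methyl member's backwards add up to an exchange, whose energy is the propyl member's reaction energy less the (trimethylsilyl)methyl member's.

On going from B3LYP-D3(BJ)/def2-SVP to ωB97M-V/def2-TZVP the reaction energy of the (trimethylsilyl)methyl member shifts by +3.7 kcal/mol, the one of the propyl member by +3.5 kcal/mol; with its sign, the difference is -4.7 kcal/mol before and -4.9 kcal/mol after the change, 0.2 kcal/mol apart.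

In this class, where 269 pairs of 190 reactions are counted, 0.2 kcal/mol is the median size of a difference's change, 3.2 kcal/mol that of a reaction energy's shift; in eight pairs out of ten the change is 0.4 kcal/mol or less; ranking is possible at B3LYP-D3(BJ)/def2-SVP for 104 pairs: at ωB97M-V/def2-TZVP the ranking comes out the same in 98, opposite in none, too close to call in 6; that count includes this pair.

For a pair of the class that was not counted, take the difference as it stands at B3LYP-D3(BJ)/def2-SVP and use that value at ωB97M-V/def2-TZVP: eight pairs out of ten stay within 0.4 kcal/mol; in 98 of the 104 ranked pairs the lower member stays the same; the 0.2 kcal/mol of a difference compares with 3.2 kcal/mol for a reaction energy on its own: at least double; what is measured is the change of level, not the error of either level.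

This pair: a change of 0.2 kcal/mol in the difference, within the 0.4 kcal/mol that covers eight pairs in ten; the propyl member stays the lower member, at B3LYP-D3(BJ)/def2-SVP and at ωB97M-V/def2-TZVP.

How often such an estimate holds was counted on some computed cases of the class; for further cases it may hold less often.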